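Question: how high is the barrier for the cleavage of `C[N:9]1[C:7](=O)[CH2:1][C@H:6]1N` into `C=CN` and `CN=C=O`, and what does each level of theory give for it?

Answer. Two bonds have to go: C1-C7 breaks and C6-N9 breaks. No bond between previously unbonded atoms is made. The labelled reaction is `C[N:9]1[C:7](=O)[CH2:1][C@H:6]1N>>N[CH:6]=[CH2:1].C[N:9]=[C:7]=O`. In the reactant, N9, C7, C1 and C6 are joined in a cycle, with the methyl group on N9, the carbonyl oxygen on C7 and the amino group on C6. The two bonds to be cut lie opposite each other in that cycle, so cutting them leaves two fragments. One fragment keeps C6 and C1, where C6-C1 rises to a double bond, and this is `N[CH:6]=[CH2:1]`. The other fragment keeps N9 and C7, where N9-C7 rises to a double bond, and this is `C[N:9]=[C:7]=O`. At the saddle point the reacting atoms form a ring of four atoms.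

The saddle point and the minima on both sides of it were optimised at B3LYP-D3(BJ)/def2-SVP in the gas phase; every other level named below is a single point on those geometries. Three things are open. How high is the barrier at the level of the geometries? What does the dispersion term contribute to it? What do the remaining levels give for the barrier and for the reaction energy?

As a convention, energies are given in electronic energy at B3LYP-D3(BJ)/def2-SVP in the gas phase, unless something else is named, and a barrier is counted from the minimum at the reactant end of the path. For the cleavage the calculation finds a 35.2 kcal/mol barrier in electronic energy above the minimum at the reactant end of the path at B3LYP-D3(BJ)/def2-SVP in the gas phase. The two fragments, still side by side at the product end, correspond to a reaction energy of 12.0 kcal/mol in electronic energy between the minima at the two ends of the path at B3LYP-D3(BJ)/def2-SVP in the gas phase.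

Next comes the same functional and basis set with the dispersion term left out. On the dispersion question, at B3LYP-D3(BJ)/def2-SVP, in electronic energy, the D3(BJ) dispersion term moves the barrier, counted from the minimum at the reactant end of the path, by 0.2 kcal/mol, which counts as about the same. The energy balance of the step then appears as a reaction energy of 10.8 kcal/mol in electronic energy between the minima at the two ends of the path at B3LYP/def2-SVP//B3LYP-D3(BJ)/def2-SVP in the gas phase.

Two single-point levels remain, and each is taken in turn. For the one taken up now, in electronic energy in the gas phase, the change from B3LYP-D3(BJ)/def2-SVP to M06-2X/def2-TZVP//B3LYP-D3(BJ)/def2-SVP raises the barrier, counted from the minimum at the reactant end of the path, by 1.8 kcal/mol. For the balance between the ends of the path, the single points yield a reaction energy of 12.1 kcal/mol in electronic energy between the minima at the two ends of the path at M06-2X/def2-TZVP//B3LYP-D3(BJ)/def2-SVP in the gas phase.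

One set of single points is still to be considered. In this case, in electronic energy in the gas phase, the change from B3LYP-D3(BJ)/def2-SVP to ωB97M-V/def2-TZVP//B3LYP-D3(BJ)/def2-SVP raises the barrier, counted from the minimum at the reactant end of the path, by 2.6 kcal/mol. The fragments at the product end correspond to a reaction energy of 14.6 kcal/mol in electronic energy between the minima at the two ends of the path at ωB97M-V/def2-TZVP//B3LYP-D3(BJ)/def2-SVP in the gas phase.

The complete answer on the barrier collects all four levels: with the saddle point and the minima on both sides kept as optimised at B3LYP-D3(BJ)/def2-SVP, the barrier in electronic energy above the minimum at the reactant end of the path in the gas phase comes to 35.2 kcal/mol at B3LYP-D3(BJ)/def2-SVP, 35.1 kcal/mol at B3LYP/def2-SVP, 37.1 kcal/mol at M06-2X/def2-TZVP and 37.8 kcal/mol at ωB97M-V/def2-TZVP.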